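`c1n[nH][cH:4]c1[NH2:8]`

The bond N8-H4 to be made and the bond C4-H4 to be broken both stand in the reaction as drawn: `c1n[nH][cH:4]c1[NH2:8]>>c1n[nH][c-:4]c1[NH3+:8]`. A class here gathers steps in which the same bonds change; in this step a hydrogen-nitrogen bond forms and a carbon-hydrogen bond breaks; its fellow members are steps that start from one molecule, from two public data sets, recomputed here. Membership goes by the changing bonds and by which of them share an atom, not by what else the molecule bears; the largest member has 9 non-hydrogen atoms.

What is the starting molecule? It is a neutral aminopyrazole: a five-membered ring of three carbons and two adjacent nitrogens, one of those nitrogens carrying a hydrogen and the other carrying none. An amino group, with N8 as its nitrogen, stands on one ring carbon.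

Where do the reacting atoms sit? C4 is a ring carbon, and the hydrogen H4 is its one substituent. Its two ring neighbours are the nitrogen that carries a hydrogen and the carbon that bears the amino group. N8 carries two hydrogens and has a single bond to that ring carbon, which lies between C4 and N8.

Which atom do the changing bonds share? C4-H4 breaks and N8-H4 forms, and H4 is the one atom common to both.

What is new in the product? N8 is now an ammonium nitrogen with three hydrogens and a formal positive charge. C4 bears no hydrogen and carries a formal negative charge. The two formal charges cancel, and the product is neutral overall.

In this class one molecule passes through the saddle point; its barriers here are measured from the minimum at the reactant end of the path, at B3LYP-D3(BJ)/def2-SVP, on that level's own geometries and harmonic frequencies, the gas ideal at 1 atm, 298.15 K. From electronic to Gibbs free energy a barrier adds three changes: zero-point energy, thermal enthalpy, and entropy times minus the temperature. For this step the calculation gives 74.0 kcal/mol in electronic energy and 71.5 kcal/mol in free energy: its correction is -2.5 kcal/mol. Among 197 steps of this class the correction runs from -4.4 kcal/mol to -3.0 kcal/mol in four cases of five, with -3.7 kcal/mol as its median; the step told here lies over that range. For a further step of the class: its electronic barrier less 3.7 kcal/mol, margin 0.7 kcal/mol: enough in at least four of five counted steps. For this step the median correction gives 70.3 kcal/mol, the computed barrier 71.5 kcal/mol: a gap of 1.2 kcal/mol, outside the margin.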